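`COC(OC)[C@H:2]1[CH:6]=[N:8][CH2:7]1>>COC(OC)/[CH:2]=[CH:6]\[N:8]=[CH2:7]`

`CCOC(=O)[C@H:2]1[CH:6]=[N:8][CH2:7]1>>CCOC(=O)/[CH:2]=[CH:6]\[N:8]=[CH2:7]`

Each of the two reactions drawn here, read from left to right, is a four-electron ring opening of a 1-azetine.

Same core in the dimethoxymethyl member and the ethoxycarbonyl member: a four-membered ring of C2, C6, N8 and C7, with a double bond between C6 and N8, a methylene at C7, and one hydrogen and the varied group on C2. In both, C2-C7 breaks and the ring opens. C2-C6 rises to a double bond, C6-N8 drops to a single bond, and N8-C7 rises to a double bond. The changed group sits on C2, an atom of the breaking bond. In the dimethoxymethyl member, C2 carries a carbon bearing two methoxy groups and one hydrogen; in the ethoxycarbonyl member, it carries an ethyl ester through the carbonyl carbon. Each product is an open chain running from C2 through C6 and N8 to the methylene C7, with the varied group on C2 and cis to N8 across C2-C6.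

A barrier means, for both members, the height above the reactant at its lowest located minimum; no lower barrier is named where the two lie within 1.0 kcal/mol; the numbers compared are electronic energies in the gas phase; no structure is optimised anew for either level: the geometries are those of B3LYP-D3(BJ)/def2-SVP.

For the dimethoxymethyl member the barrier at B3LYP-D3(BJ)/def2-SVP is 37.0 kcal/mol, for the ethoxycarbonyl member it is 31.6 kcal/mol: the ethoxycarbonyl member has the lower one, by 5.4 kcal/mol.

The dimethoxymethyl member's barrier stands at 35.7 kcal/mol and the ethoxycarbonyl member's at 30.8 kcal/mol at B3LYP-D3(BJ)/def2-TZVP; the ethoxycarbonyl member's is the lower by 4.9 kcal/mol.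

Between B3LYP-D3(BJ)/def2-SVP and B3LYP-D3(BJ)/def2-TZVP the two barriers move by -1.3 kcal/mol (the dimethoxymethyl member) and -0.8 kcal/mol (the ethoxycarbonyl member); the gap between the two, counted as the ethoxycarbonyl member's barrier less the dimethoxymethyl member's, changes from -5.4 kcal/mol to -4.9 kcal/mol, by 0.5 kcal/mol.

With 399 pairs of 336 reactions of this class counted, the same change of level moves a barrier by 1.3 kcal/mol in the median and a pair's gap by 0.3 kcal/mol, sizes without sign; eight of ten gaps move by 1.0 kcal/mol or less; 266 of the pairs have a gap that is called at B3LYP-D3(BJ)/def2-SVP: at B3LYP-D3(BJ)/def2-TZVP the order is kept in 243 of these, turned round in none and too close to call in 23; this pair is among those counted.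

Turning to a further pair of the class, take the gap at B3LYP-D3(BJ)/def2-SVP as the estimate of the gap at B3LYP-D3(BJ)/def2-TZVP, usually to within 1.0 kcal/mol; against a gap's 0.3 kcal/mol, a barrier's own median move is 1.3 kcal/mol: twice as much or more; how true either level is lies outside these numbers.

The gap of this pair moves by 0.5 kcal/mol, which lies within the 1.0 kcal/mol of eight in ten; the ethoxycarbonyl member has the lower barrier at B3LYP-D3(BJ)/def2-SVP and at B3LYP-D3(BJ)/def2-TZVP alike: the order holds.

How often such an estimate holds was counted on some computed cases of the class; for further cases it may hold less often.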